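`C[Si](C)(C)[N:5]=[N+:4]=[N-:3].N#C[CH:8]=[CH2:9]>>C[Si](C)(C)[N:5]1[N:4]=[N:3][C@@H:8](C#N)[CH2:9]1`

`FC(F)(F)c1ccc([N:5]=[N+:4]=[N-:3])cc1.N#C[CH:8]=[CH2:9]>>N#C[C@H:8]1[N:3]=[N:4][N:5](c2ccc(C(F)(F)F)cc2)[CH2:9]1`

As drawn, from left to right, either reaction is a 1,3-dipolar cycloaddition of an azide to an alkene.

The alkene partner is the same in both reactions: acrylonitrile, a two-carbon alkene with a cyano group on C8 and an unsubstituted methylene end at C9. The azide chain is the same too, three nitrogens in a row, N5, N4 and N3, with N3 at the free end. As drawn, N4 carries a formal plus charge and N3 a formal minus charge.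

Both reactions do the same thing to these atoms. N5-C9 forms and N3-C8 forms: the methylene end is tied to the nitrogen that bears the substituent, and the carbon with the cyano group is tied to the terminal nitrogen. N5-N4 drops to a single bond, and C9-C8 drops to a single bond. No bond breaks as drawn.

The one change is the group on N5. In the trimethylsilyl member, N5 is bonded to a silicon atom carrying three methyl groups. In the 4-(trifluoromethyl)phenyl member, N5 is bonded to a carbon of a benzene ring, and a trifluoromethyl group sits on the ring carbon directly across from it. Either way the group stands on a reacting atom, one that takes on a new bond.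

Each product is a neutral five-membered ring, a triazoline, made of N5, N4, N3, C8 and C9, with its double bond between N3 and N4. The changed group remains on N5, and the cyano group remains on C8.

One set of geometries, from B3LYP-D3(BJ)/def2-SVP, serves both levels; which barrier is the lower is said only for gaps over 1.0 kcal/mol; both members' barriers are counted from the separated molecules; electronic energy and the gas phase apply to every barrier here.

At B3LYP/def2-SVP the barrier is 21.0 kcal/mol for the trimethylsilyl member and 19.3 kcal/mol for the 4-(trifluoromethyl)phenyl member; the gap is 1.7 kcal/mol, and the lower barrier is the 4-(trifluoromethyl)phenyl member's.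

At B3LYP-D3(BJ)/def2-SVP the calculation gives 14.7 kcal/mol for the trimethylsilyl member and 13.2 kcal/mol for the 4-(trifluoromethyl)phenyl member; the gap is 1.5 kcal/mol, and the lower barrier is the 4-(trifluoromethyl)phenyl member's.

From B3LYP/def2-SVP to B3LYP-D3(BJ)/def2-SVP the trimethylsilyl member's barrier moves by -6.3 kcal/mol and the 4-(trifluoromethyl)phenyl member's by -6.1 kcal/mol; the gap, the 4-(trifluoromethyl)phenyl member's barrier less the trimethylsilyl member's, goes from -1.7 kcal/mol to -1.5 kcal/mol: a move of 0.2 kcal/mol.

Over 490 counted pairs, made of 505 reactions of this class, a single barrier moves by a median of 7.5 kcal/mol, the gap of a pair by a median of 0.6 kcal/mol, signs left aside; eight of ten gaps stay within 1.3 kcal/mol; 267 of the pairs have a gap that is called at B3LYP/def2-SVP: at B3LYP-D3(BJ)/def2-SVP the order is kept in 218 of these, turned round in 1 and too close to call in 48; the count takes in this pair too.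

If a further pair of this class is in question, take the gap at B3LYP/def2-SVP as the estimate of the gap at B3LYP-D3(BJ)/def2-SVP, usually to within 1.3 kcal/mol; a barrier by itself moves by 7.5 kcal/mol in the median, at least twice as far as a gap (0.6 kcal/mol); how true either level is lies outside these numbers.

This pair's gap moves by 0.2 kcal/mol, within the allowance of 1.3 kcal/mol; the 4-(trifluoromethyl)phenyl member has the lower barrier at B3LYP/def2-SVP and at B3LYP-D3(BJ)/def2-SVP alike: the order holds.

How often such an estimate holds was counted on some computed cases of the class; for further cases it may hold less often.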